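`COc1ccccc1[C:9]1=[C:8](C#N)[C@H:5]2O[C@@H:3]1[CH:2]=[CH:7]2`

The bonds that have to break are C5-C8 and C3-C9, and no bond has to be made between atoms that start apart, in this reaction: `COc1ccccc1[C:9]1=[C:8](C#N)[C@H:5]2O[C@@H:3]1[CH:2]=[CH:7]2>>COc1ccccc1[C:9]#[C:8]C#N.o1[cH:5][cH:7][cH:2][cH:3]1`. As drawn, from left to right, this step is a retro-Diels-Alder loss of an alkyne from a 7-oxanorbornadiene to a furan.

What is the starting molecule? It is the bicycle `COc1ccccc1[C:9]1=[C:8](C#N)[C@H:5]2O[C@@H:3]1[CH:2]=[CH:7]2`. The carbons C9, C8, C5, C7, C2 and C3 make up a six-membered ring with two double bonds, one between C9 and C8, the other between C2 and C7. One oxygen links the bridgehead carbons C5 and C3. That oxygen lies in two five-membered rings, one running through C7 and C2, the other through C8 and C9.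

What sits at the reacting atoms? C9 carries an aryl ring with a methoxy group on the ring carbon next to the point of attachment. C8 carries the cyano group. C5, C7, C2 and C3 each carry one hydrogen, and none of these four bears any other substituent.

Which bonds change order? C5-C7 rises to a double bond, C2-C3 rises to a double bond, and C7-C2 drops to a single bond. C9-C8 rises to a triple bond.

What comes apart? Two molecules do. One is the furan `[cH:2]1[cH:7][cH:5]o[cH:3]1`, a five-membered ring in which the oxygen stands between C5 and C3. The other is the open-chain alkyne `COc1ccccc1[C:9]#[C:8]C#N`, with the aryl ring on C9 and the cyano group on C8.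

Barriers from the reactant at its lowest located minimum, in electronic energy, in the gas phase, on geometries optimised at B3LYP-D3(BJ)/def2-SVP. 36.2 kcal/mol at M06-2X/def2-TZVP, 40.5 kcal/mol at ωB97M-V/def2-TZVP: this step's barrier moves by +4.3 kcal/mol between the two. Eight of ten of the 153 steps of its class computed alike show a move between +3.4 kcal/mol and +4.3 kcal/mol, with a median of +3.8 kcal/mol: this step lies at the upper edge of that span. The barrier at M06-2X/def2-TZVP with the class's median added came within 0.5 kcal/mol of the barrier at ωB97M-V/def2-TZVP in eight of ten or more of these steps: allow for as much on a next step of the class. For this step too the sum came within the allowance: 40.0 kcal/mol, 0.5 kcal/mol from its barrier at ωB97M-V/def2-TZVP.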